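Look at what sits where on the two molecules. In `CS(=O)(=O)[C:5]([CH:1]=[CH2:4])=[CH2:6]` the methylsulfonyl group hangs on C5, an inner carbon of the diene. C5 carries the double bond to C6, so C6 is a diene end right next to the sulfonyl-bearing carbon. The other diene end, C4, is joined to C1, and C1 is joined to C5. In `O=[N+]([O-])[CH:2]=[CH2:9]` the nitro group sits on C2, while C9 is a bare methylene end.

What can happen when these two meet? Two new bonds form on every path, and the reacting atoms make a ring of six atoms at the transition state. Each diene end needs a partner, and there are two ways to pair them. In one pairing C4-C9 and C6-C2 form, which gives `CS(=O)(=O)[C:5]1=[CH:1][CH2:4][CH2:9][C@@H:2]([N+](=O)[O-])[CH2:6]1`, with the nitro-bearing carbon meta to the sulfonyl-bearing carbon. In the other pairing C4-C2 and C6-C9 form, which gives `CS(=O)(=O)[C:5]1=[CH:1][CH2:4][C@H:2]([N+](=O)[O-])[CH2:9][CH2:6]1`, with those two carbons para to each other. Whichever pairing you take, C1-C5 rises to a double bond. C4-C1 and C5-C6 each drop to a single bond, and C9-C2 drops to a single bond too. Each pairing comes in two shapes, endo and exo. You now have four paths from the same starting molecules: endo meta, exo meta, endo para and exo para.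

What could be expected from the drawings alone? The forecaster reasoned that the meta paths would bring the nitro group and the sulfonyl group close together on one side of the forming ring. It thought that the repulsion between them would make both meta paths costlier than both para paths. In the para pair the forecaster expected that overlap of the nitro group with the diene would put endo below exo. In the meta pair the forecaster argued that endo would push the nitro group toward the sulfonyl oxygens, and that this repulsion would outweigh the overlap and leave exo slightly below endo.

Now the energies: what follows is electronic energy at ωB97M-V/def2-TZVP on geometries from B3LYP-D3(BJ)/def2-SVP in the gas phase wherever nothing else is named, with each barrier counted from the separated molecules. The blind forecast that the barriers would rise in the order the endo para path, the exo para path, the exo meta path and the endo meta path stays open: the calculation does not settle it: in rising order of the barrier in electronic energy above the separated molecules at ωB97M-V/def2-TZVP//B3LYP-D3(BJ)/def2-SVP in the gas phase: the exo meta path, 13.0 kcal/mol, and the exo para path, 13.0 kcal/mol, and the endo meta path, 13.3 kcal/mol, and the endo para path, 13.7 kcal/mol, about the same.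

How close do the two exo paths come? The barrier in electronic energy above the separated molecules at ωB97M-V/def2-TZVP//B3LYP-D3(BJ)/def2-SVP in the gas phase of the exo meta path and that of the exo para path lie 0.0 kcal/mol apart, which counts as about the same, and the exo para path and the exo meta path lie too close to name a winner. Across all four paths you have a range of 0.7 kcal/mol between the lowest and the highest value of the barrier in electronic energy above the separated molecules at ωB97M-V/def2-TZVP//B3LYP-D3(BJ)/def2-SVP in the gas phase in the series.

Next, the transition states themselves and the two new bonds in each. Bond orders are Wiberg bond orders in the IAO basis, at B3LYP-D3(BJ)/def2-SVP. The transition state is early in all four paths.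

Start with the endo meta path, where C4-C9 has made 42% of its change in bond order at the transition state of the endo meta path and C6-C2 has made 23% of its change in bond order. At the transition state of the endo meta path, C6-C2 is less advanced than C4-C9. The two forming bonds have made 32% of their change in bond order on average at the transition state of the endo meta path.

On the exo meta path, with the same pair of new bonds, C4-C9 has made 36% of its change in bond order at the transition state of the exo meta path and C6-C2 has made 27% of its change in bond order. The two forming bonds have made 31% of their change in bond order on average.

Turn to the other pairing, with its new bonds C4-C2 and C6-C9. On the exo para path, C4-C2 has made 25% of its change in bond order at the transition state of the exo para path and C6-C9 has made 41% of its change in bond order. At the transition state of the exo para path, C6-C9 is further along than C4-C2. The two forming bonds have made 33% of their change in bond order on average at the transition state of the exo para path.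

On the endo para path, C4-C2 has made 24% of its change in bond order at the transition state of the endo para path and C6-C9 has made 42% of its change in bond order. At the transition state of the endo para path, C4-C2 is less advanced than C6-C9. The two forming bonds have made 33% of their change in bond order on average at the transition state of the endo para path.

How evenly do the two new bonds share the work on each path? In rising order of the synchronicity at the transition state: the endo meta path, 0.71, and the endo para path, 0.72, and the exo para path, 0.76, about the same; the exo meta path, 0.85.

You can also read the barriers at the level that supplied the geometries, path by path. The endo meta path has a barrier of 5.0 kcal/mol in electronic energy above the separated molecules at B3LYP-D3(BJ)/def2-SVP in the gas phase on the endo meta path. The exo meta path has a barrier of 6.5 kcal/mol in electronic energy above the separated molecules at B3LYP-D3(BJ)/def2-SVP in the gas phase on the exo meta path. The exo para path has a barrier of 5.9 kcal/mol in electronic energy above the separated molecules at B3LYP-D3(BJ)/def2-SVP in the gas phase on the exo para path. The endo para path has a barrier of 6.5 kcal/mol in electronic energy above the separated molecules at B3LYP-D3(BJ)/def2-SVP in the gas phase on the endo para path.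

And what comes out once the ring has closed? The endo meta path has a reaction energy on the endo meta path of -55.4 kcal/mol in electronic energy between the separate, relaxed molecules of the two sides at ωB97M-V/def2-TZVP//B3LYP-D3(BJ)/def2-SVP in the gas phase. The exo meta path ends in the same drawn product and has a reaction energy on the exo meta path of -55.4 kcal/mol in electronic energy between the separate, relaxed molecules of the two sides at ωB97M-V/def2-TZVP//B3LYP-D3(BJ)/def2-SVP in the gas phase. The exo para path has a reaction energy on the exo para path of -54.3 kcal/mol in electronic energy between the separate, relaxed molecules of the two sides at ωB97M-V/def2-TZVP//B3LYP-D3(BJ)/def2-SVP in the gas phase. The endo para path ends in that same drawn para product and has a reaction energy on the endo para path of -54.4 kcal/mol in electronic energy between the separate, relaxed molecules of the two sides at ωB97M-V/def2-TZVP//B3LYP-D3(BJ)/def2-SVP in the gas phase.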